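`C/[N:3]=[CH:8]/[O:5][C:1](=O)c1ccc(F)cc1`

N3-C1 and O5-C1 are the two bonds at stake in `C/[N:3]=[CH:8]/[O:5][C:1](=O)c1ccc(F)cc1>>C[N:3]([CH:8]=[O:5])[C:1](=O)c1ccc(F)cc1`. As drawn, from left to right, this step is a Mumm rearrangement.

What is the molecule on the left? Its reacting atoms form an open chain. A methyl group sits on N3, a double bond joins N3 to C8, a single bond joins C8 to O5, and a single bond joins O5 to C1. C8 bears one hydrogen. C1 is a carbonyl carbon: besides O5 it carries its own doubly bonded oxygen and a benzene ring with fluorine para to C1.

What is the molecule on the right? It is an imide, with two acyl groups on one nitrogen. N3 carries three carbon substituents: the methyl group, C8 and C1. C8 is a formyl carbon, bearing its hydrogen and doubly bonded to O5. C1 is the carbonyl carbon of the fluorobenzoyl group.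

Which bonds differ between the two sides? N3-C1 forms, joining the nitrogen to the acyl carbon. O5-C1 breaks, and O5 ends as a carbonyl oxygen on C8. C8-O5 rises to a double bond. C8-N3 drops to a single bond.

All energies are electronic energies in the gas phase; a reaction energy is the difference between the reactant and the product, each at its lowest located minimum; the geometries come from B3LYP-D3(BJ)/def2-SVP and stay the same at both levels.

For this step the calculation gives a reaction energy of -19.1 kcal/mol at B3LYP-D3(BJ)/def2-SVP and of -17.4 kcal/mol at ωB97M-V/def2-TZVP: a shift of +1.7 kcal/mol.

Over 147 counted steps of this class, shifts run from +1.5 kcal/mol to +3.1 kcal/mol in eight cases of ten, with a median of +2.3 kcal/mol; this step, one of those counted, lies inside that span.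

Given a further step of the class, its reaction energy at B3LYP-D3(BJ)/def2-SVP plus 2.3 kcal/mol stands for the one at ωB97M-V/def2-TZVP, allowing 0.8 kcal/mol (how far the span above reaches from its median); the margin is on the shift between the two levels alone, not on how accurate either level is.

Applied to this step, the rule turns -19.1 kcal/mol into -16.8 kcal/mol (plus 2.3 kcal/mol); at ωB97M-V/def2-TZVP the calculation gives -17.4 kcal/mol, 0.6 kcal/mol away, inside the margin.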